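`[CH:7]#[N+:5][O-:2].FC(F)(F)[CH:1]=[O:6]>>FC(F)(F)[C@@H:1]1[O:2][N:5]=[CH:7][O:6]1`

`Br[C:7]#[N+:5][O-:2].FC(F)(F)[CH:1]=[O:6]>>FC(F)(F)[C@H:1]1[O:2][N:5]=[C:7](Br)[O:6]1`

One class holds both reactions shown: taken from left to right as drawn, either one is a 1,3-dipolar cycloaddition of a nitrile oxide to a carbonyl group.

Both reactions have the same carbonyl partner, an aldehyde whose carbon C1 carries a hydrogen atom and a trifluoromethyl group and is doubly bonded to O6. On the left-hand side of the hydrogen member, this aldehyde stands beside a nitrile oxide in which C7 is triply bonded to N5, N5 bears a positive formal charge and O2, singly bonded to N5, bears a negative one. On the left-hand side of the bromo member, its partner is the nitrile oxide with bromine on C7. The right-hand side of each reaction is one neutral molecule, a five-membered ring running C1, O2, N5, C7, O6 and back to C1. In both reactions, the new bonds are C7-O6 and O2-C1, and they close this ring. C7-N5 is a triple bond on the left-hand side and a double bond on the right-hand side. O6-C1 drops to a single bond. No pair of atoms bonded on the left-hand side comes apart. The one group that is changed is the substituent on C7, a hydrogen atom in the hydrogen member and a bromine atom in the bromo member. On both sides, it sits directly on C7, an atom whose bonds change; on the right-hand side, that atom is the ring carbon between N5 and O6.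

For both members the reaction energy is taken between the separate, relaxed molecules of the two sides, right-hand side less left-hand side; at neither level is a structure relaxed again: reactants and products stand as optimised at B3LYP-D3(BJ)/def2-SVP; reaction energies are ranked with their signs, the more negative being the lower, and not ranked at 1.0 kcal/mol or less apart; the four reaction energies are electronic energies, computed for the gas phase.

The hydrogen member has a reaction energy of -36.8 kcal/mol at B3LYP-D3(BJ)/def2-SVP, the bromo member one of -40.1 kcal/mol; the bromo member's reaction energy is the lower of the two, by 3.3 kcal/mol.

For the reaction energy at ωB97M-V/def2-TZVP the calculation returns -43.4 kcal/mol for the hydrogen member and -48.3 kcal/mol for the bromo member; the two differ by 4.9 kcal/mol, with the bromo member the lower.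

The difference, the bromo member's reaction energy less the hydrogen member's, is what a formal exchange would cost or give: the bromo member's reaction forwards together with the hydrogen member's backwards.

On going from B3LYP-D3(BJ)/def2-SVP to ωB97M-V/def2-TZVP the reaction energy of the hydrogen member shifts by -6.6 kcal/mol, the one of the bromo member by -8.2 kcal/mol; with its sign, the difference is -3.3 kcal/mol before and -4.9 kcal/mol after the change, 1.6 kcal/mol apart.

From 42 reactions of this class 42 pairs were formed and counted: a reaction energy shifts by 7.8 kcal/mol in the median, a difference by 1.2 kcal/mol (sizes only); eight in ten differences change by 1.5 kcal/mol at most; ranking is possible at B3LYP-D3(BJ)/def2-SVP for 40 pairs: at ωB97M-V/def2-TZVP the ranking comes out the same in 39, opposite in none, too close to call in 1; this pair was itself counted for the class.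

In the case of one more pair from this class, take the difference as it stands at B3LYP-D3(BJ)/def2-SVP and use that value at ωB97M-V/def2-TZVP: eight pairs out of ten stay within 1.5 kcal/mol; the lower member stays the lower in 39 of 40 pairs that can be ranked; a difference changes by 1.2 kcal/mol in the median, a reaction energy on its own shifts by 7.8 kcal/mol: at least twice as much; whether either level is right in itself, these counts do not say.

Held against that rule, this pair's difference changes by 1.6 kcal/mol, outside the rule's 1.5 kcal/mol; the bromo member stays the lower member, at B3LYP-D3(BJ)/def2-SVP and at ωB97M-V/def2-TZVP.

How often such an estimate holds was counted on some computed cases of the class; for further cases it may hold less often.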